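`Fc1cc(F)cc([C:6]([CH:1]=[C:2]=[O:3])=[O:9])c1.C[C:7](C(F)(F)F)=[O:8]`

I start with what is drawn. C6 carries a difluorophenyl ring and the carbonyl oxygen O9. C1 bears one hydrogen and links C6 to the ketene carbon C2, which holds O3. In the partner, C7 holds a methyl group, a trifluoromethyl group and the carbonyl oxygen O8.

The step as drawn is `Fc1cc(F)cc([C:6]([CH:1]=[C:2]=[O:3])=[O:9])c1.C[C:7](C(F)(F)F)=[O:8]>>C[C@@:7]1(C(F)(F)F)[O:9][C:6](c2cc(F)cc(F)c2)=[CH:1][C:2](=[O:3])[O:8]1`. Two bonds form: O9-C7 and C2-O8. The step drawn here, read from left to right, is a [4+2] cycloaddition of an alpha-oxoketene with a carbonyl compound to a 1,3-dioxin-4-one.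

What would the structures lead me to expect? One would expect C2 to take up O8 readily. The forecaster reasoned that the trifluoromethyl group would make C7 strongly electrophilic. The forecaster expected O9 to close onto C7 readily. That complementary match was expected to ease the climb. The ketene should also be a high-energy cumulene. The forecaster thought the pi bond of the ketone would already be weakened by the trifluoromethyl group. The forecaster reasoned that trading two pi bonds for two strong carbon-oxygen sigma bonds in a six-membered ring would release energy. Loss of conjugation in the ketene partner should offset part of that gain.

Now I need a number, so I fix the convention. Unless something else is named, an energy here is an electronic energy at ωB97M-V/def2-TZVP on geometries from B3LYP-D3(BJ)/def2-SVP in the gas phase, and a barrier is counted from the separated molecules. I take the bare electronic energy at the saddle point. The calculation gives a 3.8 kcal/mol barrier in electronic energy above the separated molecules at ωB97M-V/def2-TZVP//B3LYP-D3(BJ)/def2-SVP in the gas phase. The blind forecast of 14.0 kcal/mol for the barrier in electronic energy above the separated molecules at ωB97M-V/def2-TZVP//B3LYP-D3(BJ)/def2-SVP in the gas phase lies 10.2 kcal/mol over the calculated value.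

I go on to the other kinds of energy. Zero-point energy comes next, and I get a 5.3 kcal/mol barrier in electronic energy with zero-point energy above the separated molecules at ωB97M-V/def2-TZVP//B3LYP-D3(BJ)/def2-SVP in the gas phase. The enthalpy of activation is the heat content of the saddle point minus that of the starting point. For that quantity I find a 4.7 kcal/mol barrier in enthalpy above the separated molecules at ωB97M-V/def2-TZVP//B3LYP-D3(BJ)/def2-SVP in the gas phase. Free energy brings a 19.2 kcal/mol barrier in free energy (harmonic, 1 atm) above the separated molecules at ωB97M-V/def2-TZVP//B3LYP-D3(BJ)/def2-SVP in the gas phase. Treating the low modes differently, I reach a 20.0 kcal/mol barrier in free energy (low modes after Grimme, 1 atm) above the separated molecules at ωB97M-V/def2-TZVP//B3LYP-D3(BJ)/def2-SVP in the gas phase. I go back to the harmonic treatment and change the standard state, which brings a 17.3 kcal/mol barrier in free energy (harmonic, 1 M) above the separated molecules at ωB97M-V/def2-TZVP//B3LYP-D3(BJ)/def2-SVP in the gas phase. With both treatments changed, I land on an 18.1 kcal/mol barrier in free energy (low modes after Grimme, 1 M) above the separated molecules at ωB97M-V/def2-TZVP//B3LYP-D3(BJ)/def2-SVP in the gas phase.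

Now the zero of the count. Moving the start of the count, I read an 11.9 kcal/mol barrier in electronic energy above the complex of the two partners at ωB97M-V/def2-TZVP//B3LYP-D3(BJ)/def2-SVP in the gas phase. The same start yields a 14.6 kcal/mol barrier in free energy (harmonic, 1 M) above the complex of the two partners at ωB97M-V/def2-TZVP//B3LYP-D3(BJ)/def2-SVP in the gas phase. Counted from the complex of the two partners the barrier in electronic energy at B3LYP-D3(BJ)/def2-SVP in the gas phase is 10.9 kcal/mol higher than counted from the separated molecules. The depth of the complex is no sharp number here: in a double-zeta basis close partners borrow each other's basis functions, and that lowers both the complex and the transition state by a few kcal/mol against the separated molecules.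

Where does the step lead? I find a reaction energy in electronic energy between the minima at the two ends of the path at ωB97M-V/def2-TZVP//B3LYP-D3(BJ)/def2-SVP in the gas phase that comes to -21.7 kcal/mol. I note a reaction energy in electronic energy between the minima at the two ends of the path at B3LYP-D3(BJ)/def2-SVP in the gas phase that comes to -21.1 kcal/mol. I also have a reaction energy in electronic energy between the separate, relaxed molecules of the two sides at ωB97M-V/def2-TZVP//B3LYP-D3(BJ)/def2-SVP in the gas phase that comes to -30.3 kcal/mol. The blind forecast of -24.0 kcal/mol for the reaction energy in electronic energy between the separate, relaxed molecules of the two sides at ωB97M-V/def2-TZVP//B3LYP-D3(BJ)/def2-SVP in the gas phase lies 6.3 kcal/mol over the calculated value.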